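Notes to self, reading the drawn groups ahead of anything else. In `CC(C)C[C:5]1=[CH:8][CH2:2][O:9][S@:7](=O)[CH2:3]1`, C5 carries an isobutyl group and a double bond to C8, and C8 holds one hydrogen. C2 and C3 are both methylene carbons: C2 sits between C8 and O9, C3 between C5 and S7. S7 is a stereocentre as drawn, with O9, C3 and a terminal oxygen on it. The isobutyl group stands on C5, and its own carbons keep all their bonds.

The whole step as drawn: `CC(C)C[C:5]1=[CH:8][CH2:2][O:9][S@:7](=O)[CH2:3]1>>CC(C)C[C:5]([CH:8]=[CH2:2])=[CH2:3].O=[S:7]=[O:9]`. As drawn, from left to right, this step is a retro-hetero-Diels-Alder loss of sulfur dioxide from a sultine to a diene.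

The drawn ring has six members, C5, C8, C2, O9, S7 and C3, with O9 bonded to S7. Two bonds break, each joining a ring carbon to a heteroatom. C3-S7 breaks, and C2-O9 breaks. Every other change is a change of order between atoms already bonded. C3-C5 rises to a double bond. C8-C2 rises to a double bond. C5-C8 drops to a single bond. O9-S7 rises to a double bond.

The ring is gone in the products. The diene `[CH2:2]=[CH:8][C:5](=[CH2:3])CC(C)C` has two methylene ends, C2 and C3, and the isobutyl group stands on its inner carbon C5. The sulfur leaves as `O=[S:7]=[O:9]`, with O9 and the terminal oxygen both doubly bonded to S7, and the stereocentre at S7 is gone. At the saddle point the reacting atoms form a ring of six atoms, and the shape is endo.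

Gas phase, electronic energies, barriers from the reactant at its lowest located minimum; the geometries come from B3LYP-D3(BJ)/def2-SVP. From B3LYP-D3(BJ)/def2-SVP to ωB97M-V/def2-TZVP this step's barrier goes from 21.7 kcal/mol to 24.2 kcal/mol: by +2.5 kcal/mol. Over 96 steps of the class, computed alike, that change has a median of +5.0 kcal/mol; its middle eight tenths run from +3.5 kcal/mol to +7.9 kcal/mol: this step lies under the lower end of that span. What to allow for on a next step of this class computed alike: 2.9 kcal/mol around the barrier at B3LYP-D3(BJ)/def2-SVP with the class's median added, as in eight of ten or more of these steps. This step's own sum, 26.7 kcal/mol, misses its barrier at ωB97M-V/def2-TZVP by 2.5 kcal/mol: within the allowance; the allowance is the longer of the span's two sides, so a step beyond the span's nearer end can still lie within the allowance; with nothing added the two barriers lie 2.5 kcal/mol apart; this step is one of the 96 steps counted.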